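I start with what is drawn. The ylide `[CH:7]#[N+:8][CH2-:9]` has a methine end C7, a central N8 with a formal positive charge, and a methylene end C9 with a formal negative charge. The alkene `CO/[CH:3]=[CH:5]/C` carries a methoxy group on C3 and a methyl group on C5, on opposite sides of the double bond. C7-C5 forms and C9-C3 forms. That closes a ring, and the product is `CO[C@H:3]1[CH2:9][N:8]=[CH:7][C@@H:5]1C`.

How high should the climb be? The forecaster reasoned that the ylide prefers alkenes poor in electrons. It thought that the methoxy group would make this alkene a mismatched partner, so the barrier should sit somewhat above that of a bare alkene. The forecaster judged the ylide reactive enough that the barrier would stay low all the same. For the reaction energy it reasoned that two sigma bonds would replace two pi bonds, so the step should release a great deal of energy.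

Now I need a convention: the level is ωB97M-V/def2-TZVP//B3LYP-D3(BJ)/def2-SVP in the gas phase and the energies are given in electronic energy, unless something else is named; a barrier is counted from the separated molecules. With that fixed, I get a barrier in electronic energy above the separated molecules at ωB97M-V/def2-TZVP//B3LYP-D3(BJ)/def2-SVP in the gas phase that comes to 13.4 kcal/mol. On the climb, the blind forecast of 9.0 kcal/mol for the barrier in electronic energy above the separated molecules at ωB97M-V/def2-TZVP//B3LYP-D3(BJ)/def2-SVP in the gas phase was 4.4 kcal/mol too low. The other side of the step comes next, with a reaction energy of -72.9 kcal/mol in electronic energy between the separate, relaxed molecules of the two sides at ωB97M-V/def2-TZVP//B3LYP-D3(BJ)/def2-SVP in the gas phase. The blind forecast of -62.0 kcal/mol for the reaction energy in electronic energy between the separate, relaxed molecules of the two sides at ωB97M-V/def2-TZVP//B3LYP-D3(BJ)/def2-SVP in the gas phase was 10.9 kcal/mol too high.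

I keep the saddle point and change the kind of energy. Zero-point energy enters, and the calculation has a barrier in electronic energy with zero-point energy above the separated molecules at ωB97M-V/def2-TZVP//B3LYP-D3(BJ)/def2-SVP in the gas phase that comes to 14.5 kcal/mol. Next I find a barrier in enthalpy above the separated molecules at ωB97M-V/def2-TZVP//B3LYP-D3(BJ)/def2-SVP in the gas phase that comes to 13.9 kcal/mol. Then the free energy, where the same saddle point shows a barrier in free energy (harmonic, 1 atm) above the separated molecules at ωB97M-V/def2-TZVP//B3LYP-D3(BJ)/def2-SVP in the gas phase that comes to 26.0 kcal/mol. The treatment of low modes after Grimme places each vibration's entropy between that of a harmonic oscillator and that of a free rotor, nearer the rotor the softer the vibration, while zero-point energy and enthalpy stay harmonic. With it I read a barrier in free energy (low modes after Grimme, 1 atm) above the separated molecules at ωB97M-V/def2-TZVP//B3LYP-D3(BJ)/def2-SVP in the gas phase that comes to 26.3 kcal/mol. Changing the standard state leaves a barrier in free energy (low modes after Grimme, 1 M) above the separated molecules at ωB97M-V/def2-TZVP//B3LYP-D3(BJ)/def2-SVP in the gas phase that comes to 24.4 kcal/mol.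

Now the same geometries at other levels: the barrier in electronic energy above the separated molecules in the gas phase, always with the saddle point and the minima on both sides as optimised at B3LYP-D3(BJ)/def2-SVP, comes to 10.6 kcal/mol at B3LYP-D3(BJ)/def2-SVP, 12.2 kcal/mol at B3LYP-D3(BJ)/def2-TZVP, 9.6 kcal/mol at PBE0-D3(BJ)/def2-SVP, 14.9 kcal/mol at ωB97X-D/def2-TZVP and 13.4 kcal/mol at ωB97M-V/def2-TZVP. Against the geometry's own level, going from B3LYP-D3(BJ)/def2-SVP to ωB97X-D/def2-TZVP//B3LYP-D3(BJ)/def2-SVP, in electronic energy in the gas phase, raises the barrier, counted from the separated molecules, by 4.3 kcal/mol.

The medium is what remains. For acetonitrile, going from the gas phase to the SMD (solvation model based on density) continuum model of acetonitrile at B3LYP-D3(BJ)/def2-SVP, in electronic energy, raises the barrier, counted from the separated molecules, by 2.2 kcal/mol. For toluene, going from the gas phase to the SMD (solvation model based on density) continuum model of toluene at B3LYP-D3(BJ)/def2-SVP, in electronic energy, moves the barrier, counted from the separated molecules, by 1.0 kcal/mol, which counts as about the same.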